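`C=C[N:9]=[N+:8]=[N-:3].CCC(=O)/[CH:5]=[CH:7]/C`

Start with the ring of five atoms in which the bonds change: N9, N8, N3, C5 and C7. Three of them are the nitrogens of the azide, and the other two are the carbons of the double bond in its partner. Here is the reaction as drawn, with labels on the reacting atoms: `C=C[N:9]=[N+:8]=[N-:3].CCC(=O)/[CH:5]=[CH:7]/C>>C=C[N:9]1[N:8]=[N:3][C@H:5](C(=O)CC)[C@H:7]1C`. As drawn, from left to right, this step is a 1,3-dipolar cycloaddition of an azide to an alkene.

Let us read the drawing together, and I want you to keep your finger on the labels. On the left, in the azide, N9 carries a vinyl group and is doubly bonded to N8, and N8 is doubly bonded to N3. N8 bears the formal plus charge and N3 the formal minus charge. In the partner, C5 and C7 are joined by a double bond. C5 carries the carbonyl group with its ethyl chain, and C7 carries a methyl group.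

Now look at the right-hand side. N9 is joined to C7 and N3 to C5, so the two new bonds are N9-C7 and N3-C5, and a ring of five atoms closes. N9-N8 drops to a single bond, and C7-C5 drops to a single bond. The vinyl group stays on N9, the carbonyl group on C5 and the methyl group on C7, all outside the ring.

You need two conventions from here on. What follows is electronic energy at B3LYP-D3(BJ)/def2-SVP in the gas phase, with each barrier counted from the complex of the two partners, wherever nothing else is named. Also, the charges are IAO charges and the bond orders are of Wiberg's kind, in the IAO basis.

Now walk the path with me. Where does the transition state lie? 44% of the stretch of the path in which the bonds change lies before the transition state. Put your eye on N9-C7 and N3-C5 at that point. Once 44% of the stretch of the path in which the bonds change lies behind, the electronic energy at B3LYP-D3(BJ)/def2-SVP in the gas phase has come to 18.4 kcal/mol above the complex of the two partners; N9-C7 measures 2.09 Å (bond order 0.35), N3-C5 measures 2.23 Å (0.31).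

How high is the climb for you to get there? The transition state stands at an 18.4 kcal/mol barrier in electronic energy above the complex of the two partners at B3LYP-D3(BJ)/def2-SVP in the gas phase. Beside it stands a 22.3 kcal/mol barrier in electronic energy above the complex of the two partners at ωB97M-V/def2-TZVP//B3LYP-D3(BJ)/def2-SVP in the gas phase.

The calculation has an s-cis transition state, with the oxygen of the carbonyl group on C5 on the same side of its bond to C5 as the double bond C7-C5. Is this transition state early or late? Early or late is judged here by the bond orders: on average the two forming bonds have come 34% of their way at the transition state (early under 40%, late over 60%), which makes it early; the place on the way, in per cent of the stretch, is a second measure. The path has a single stage.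

Where do N9-C7 and N3-C5 stand past the transition state? Once 96% of the stretch of the path in which the bonds change lies behind, the electronic energy at B3LYP-D3(BJ)/def2-SVP in the gas phase has come to 11.0 kcal/mol below the complex of the two partners; N9-C7 measures 1.56 Å (bond order 0.89), N3-C5 measures 1.63 Å (0.89). At 96% of that stretch the path is not yet at its end: the energy there lies 7.4 kcal/mol above the minimum at the product end of the path. The step as a whole comes out at a reaction energy of -18.4 kcal/mol in electronic energy between the minima at the two ends of the path at B3LYP-D3(BJ)/def2-SVP in the gas phase.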